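Which bonds have to be made, and which broken? You can read them off the atom labels in this reaction: `C/[N:3]=[N+:2](\C)[N-:7]C(=O)C(F)(F)F.C/[CH:4]=[CH:6]/C>>C[N:3]1[N:2](C)[N:7](C(=O)C(F)(F)F)[C@H:6](C)[C@H:4]1C`. As drawn, from left to right, this step is a 1,3-dipolar cycloaddition of an azimine to an alkene.

Take the bonds to be made: N3-C4 forms, and N7-C6 forms. What about the bonds to be broken? Here no atom leaves its partner: N3-N2 drops to a single bond, and C4-C6 drops to a single bond. Now look at each molecule in turn. What is the azimine? It is an open chain of three nitrogens: N3, N2 and N7. N3, at one end, carries a methyl group. N2, in the middle, carries a methyl group as well and the formal positive charge. N7, at the other end, carries the formal negative charge and a carbonyl carbon that bears a trifluoromethyl group. What is the alkene? It is a chain of four carbons, drawn trans, with C4 and C6 as its two doubly bonded atoms. Each of these carries one methyl group and one hydrogen. And the product? You get a saturated ring of five atoms, running N3, N2, N7, C6, C4 and back to N3, with both formal charges gone. C4 and C6 are drawn as stereocentres in it.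

The barriers told here are electronic energies, all at B3LYP-D3(BJ)/def2-SVP; every structure stays as optimised in the gas phase; a solvent model changes the energy alone; a barrier is counted from the separated molecules. In the gas phase this step's barrier is 3.9 kcal/mol; in a conductor-like polarizable continuum model of acetonitrile it is 8.7 kcal/mol; the shift with the change of medium is +4.8 kcal/mol. Across the 203 steps counted in this class, the barrier shifts by a median of +4.1 kcal/mol, in eight of ten steps by +1.7 kcal/mol to +6.3 kcal/mol; this step, itself counted, lies within that span. With a further step of the class in view, the estimate of the barrier in the conductor-like model of acetonitrile is the value in the gas phase plus 4.1 kcal/mol; the margin that goes with the estimate is 2.4 kcal/mol, the span's greatest distance from the median; the margin takes up the spread of the shift: how near a continuum model comes to a real solvent is another matter; more than half of the median shift is margin here (2.4 kcal/mol of 4.1 kcal/mol): the direction carries to a further step, the size much less so. Taking this step as the case, 3.9 kcal/mol plus 4.1 kcal/mol is 8.0 kcal/mol; in the conductor-like model of acetonitrile the calculation finds 8.7 kcal/mol, so that 0.7 kcal/mol lies between the two, inside the margin; with nothing added the gap would be 4.8 kcal/mol. On the same geometries the more reliable ωB97M-V/def2-TZVP gives this step a gas-phase barrier of 11.3 kcal/mol.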